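On seeing `C[N:3]([OH:1])[C:6](C/C=C\N)=[CH2:2]` beside `C/[N+:3]([O-:1])=[C:6](\C/C=C\N)[CH3:2]`, the forecaster thought of an intramolecular hydrogen shift, a tautomerisation from oxygen to carbon. The forecaster reasoned that O1 would keep the electron pair when H1 leaves. It reasoned that the lone pair of N3 would push toward C6 while C2 takes up the hydrogen. The forecaster judged the methyl group on N3 and the side chain on C6 to be spectators that should matter little to the energetics.

The forecaster pictured a small, tight ring at the transition state, with H1 bridging O1 and C2. It reasoned that the hydrogen would have to span a long gap with poor orbital overlap. A high barrier was therefore expected, above that of an assisted proton transfer. The forecaster argued that the weak oxygen-hydrogen bond and a stabilised product should temper that barrier somewhat. The forecaster thought that an energy release would pull the transition state toward the reactant side, but it reasoned that the ring geometry would keep the hydrogen about equally shared between the two heavy atoms. The transition state was thus expected to be central, with both bonds to H1 stretched beyond their normal lengths.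

The drawn structures fix the bookkeeping. O1-H1 breaks and C2-H1 forms. N3-C6, drawn single in the reactant, rises to a double bond in the product. C6-C2, drawn double in the reactant, drops to a single bond in the product. O1 carries a formal negative charge and N3 a formal positive charge in the product. The reacting atoms O1, N3, C6, C2 and H1 make up a ring of five atoms at the transition state.

The geometry of the saddle point comes next, where the calculation gives C2-H1 at 1.44 Å and O1-H1 at 1.27 Å at the transition state. For what follows, the bond orders are of Wiberg's kind, in the IAO basis and the charges are IAO charges, at B3LYP-D3(BJ)/def2-SVP on the data set's geometries. The two bonds to the hydrogen show a C2-H1 bond order of 0.45 at the transition state and an O1-H1 bond order of 0.44. On how much each has changed: C2-H1 has made 47% of its change in bond order, and O1-H1 has made 49% of its change in bond order. The calculation also gives a synchronicity of 0.97 at the transition state. The skeleton of the ring shows an N3-C6 bond order of 1.42 at the transition state and a C6-C2 bond order of 1.30. The charges come out as -0.49 e on O1, 0.25 e on H1 and -0.52 e on C2.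

The remaining question is how high the saddle point stands. For the energies, the level is B3LYP-D3/TZVP in the gas phase and the energies are given in electronic energy, unless something else is named; a barrier is counted from the reactant as the data set optimised it on its own. The saddle point and the energies, at B3LYP-D3/TZVP, come from the RGD1 data set, which assigned the saddle point to this reaction with a trained classifier and reports no path followed from it at a DFT level; ours, on the data set's geometries, are the bond orders and charges, at B3LYP-D3(BJ)/def2-SVP. The calculation gives a 29.6 kcal/mol barrier in electronic energy at B3LYP-D3/TZVP in the gas phase (above the reactant as the data set optimised it on its own). Between the two sides it gives a reaction energy in electronic energy at B3LYP-D3/TZVP in the gas phase (between the molecules of the two sides, each as the data set optimised it on its own) that comes to -4.1 kcal/mol. For the way back it gives a reverse barrier in electronic energy at B3LYP-D3/TZVP in the gas phase (above the product as the data set optimised it on its own) that comes to 33.7 kcal/mol.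

The verdicts can now be set down item by item. On the forming bond: the blind forecast of 1.45 Å for C2-H1 at the transition state was 0.01 Å too long, which counts as a hit. On the breaking bond: the forecast of 1.32 Å for O1-H1 was 0.05 Å too long, which counts as a hit. On the character of the saddle point: the blind forecast that the transition state would be central holds: the transition state is central. On the barrier: the blind forecast of 39.0 kcal/mol for the barrier in electronic energy at B3LYP-D3/TZVP in the gas phase (above the reactant as the data set optimised it on its own) was 9.4 kcal/mol too high.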